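A: Start with what is drawn in `C=[C:3]([O:9]C)[NH:6][CH:7]=[O:1]`. C3 is one end of a terminal alkene and carries two heteroatoms, the methoxy oxygen O9 and the nitrogen N6. N6 bears a hydrogen and the formyl carbon C7, which holds H7 and the carbonyl oxygen O1.

B: And the products?

A: Three fragments: `[O+:1]#[C-:7]`, `C[OH:9]` and `C=[C:3]=[NH:6]`. Methanol needs a hydrogen on O9, and it is the formyl H7.

B: Then list the bonds.

A: O9-H7 forms. C7-H7 breaks, C3-O9 breaks, N6-C7 breaks. As drawn, N6-C3 rises to a double bond, and C7 keeps only O1, with C7-O1 rising to a triple bond.

B: How are the reacting atoms arranged at the saddle point?

A: They form a ring of five atoms: C3, O9, H7, C7 and N6.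

B: Three bonds break and one molecule turns into three. How high is the barrier, and how does the number move when the level changes on geometries that stay as they are?

A: The convention comes before any energy: energies are given in electronic energy at B3LYP-D3(BJ)/def2-SVP in the gas phase, unless something else is named, and a barrier is counted from the minimum at the reactant end of the path.

B: Go on, the barriers at every level.

A: For this saddle point, with the saddle point and the minima on both sides kept as optimised at B3LYP-D3(BJ)/def2-SVP, the barrier in electronic energy above the minimum at the reactant end of the path in the gas phase comes to 69.6 kcal/mol at B3LYP-D3(BJ)/def2-SVP, 70.2 kcal/mol at B3LYP/def2-SVP, 68.5 kcal/mol at M06-2X/def2-TZVP and 67.3 kcal/mol at ωB97M-V/def2-TZVP.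

B: And the reaction energies, in the same order of levels?

A: The geometry's own level gives a 39.4 kcal/mol reaction energy in electronic energy between the minima at the two ends of the path at B3LYP-D3(BJ)/def2-SVP in the gas phase. With the dispersion term left out there is a 37.8 kcal/mol reaction energy in electronic energy between the minima at the two ends of the path at B3LYP/def2-SVP//B3LYP-D3(BJ)/def2-SVP in the gas phase. Next stands a 31.6 kcal/mol reaction energy in electronic energy between the minima at the two ends of the path at M06-2X/def2-TZVP//B3LYP-D3(BJ)/def2-SVP in the gas phase. The remaining level returns a 29.5 kcal/mol reaction energy in electronic energy between the minima at the two ends of the path at ωB97M-V/def2-TZVP//B3LYP-D3(BJ)/def2-SVP in the gas phase.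

B: Now the shifts of the barrier against the geometry's own level. What does the dispersion term do?

A: Here, at B3LYP-D3(BJ)/def2-SVP, in electronic energy, the D3(BJ) dispersion term moves the barrier, counted from the minimum at the reactant end of the path, by 0.6 kcal/mol, which counts as about the same.

B: Then the two single-point levels with the other basis set.

A: For one of them, going from B3LYP-D3(BJ)/def2-SVP to M06-2X/def2-TZVP//B3LYP-D3(BJ)/def2-SVP, in electronic energy in the gas phase, lowers the barrier, counted from the minimum at the reactant end of the path, by 1.1 kcal/mol.

B: And for the other?

A: Going from B3LYP-D3(BJ)/def2-SVP to ωB97M-V/def2-TZVP//B3LYP-D3(BJ)/def2-SVP, in electronic energy in the gas phase, lowers the barrier, counted from the minimum at the reactant end of the path, by 2.3 kcal/mol.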